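Notes for later, starting at the reactant end of the path, with the open chain on the left of this drawing: `FC(F)(F)[C:6](=[NH:4])[O:8][CH2:5]/[CH:2]=[CH:1]/C1CCCC1>>FC(F)(F)[C:6]([NH:4][C@H:1](C1CCCC1)[CH:2]=[CH2:5])=[O:8]`

As drawn, from left to right, this step is a [3,3]-sigmatropic rearrangement of an allylic imidate to an amide (the Overman type).

Reading the left side atom by atom: C6 carries the trifluoromethyl group, a double bond to N4 and a single bond to O8. N4 has one hydrogen. O8 is tied to the methylene carbon C5, C5 to C2, and C2 is double-bonded to C1, which bears the cyclopentyl ring, a ring of five carbons. So the chain from N4 runs through C6, O8, C5 and C2 to C1, six atoms counted with both ends.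

Now the right side. N4 sits on C1 and keeps its hydrogen, C6 is the carbonyl carbon of an amide with O8 as its oxygen, and C5 is a methylene end on C2. The trifluoromethyl group stays on C6, and the cyclopentyl ring stays on C1. C1 now holds four different groups: N4, C2, the ring and a hydrogen.

So N4-C1 forms and O8-C5 breaks. The drawing also moves the double bonds: C6-O8 rises to a double bond, N4-C6 drops to a single bond, C5-C2 rises to a double bond, and C2-C1 drops to a single bond. At the transition state N4, C6, O8, C5, C2 and C1 form a ring of six atoms, a chair.

Two conventions for everything that comes next. For the energies, energies are given in electronic energy at B3LYP-D3(BJ)/def2-SVP in the gas phase and a barrier is counted from the minimum at the reactant end of the path, unless something else is named. For the bonds, by bond order is meant the Wiberg bond order in the IAO basis.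

Where does the transition state lie? The transition state is reached at 42% of the stretch of the path in which the bonds change. And judged by the bonds themselves? Judged by how far the bond changes have come at the transition state, 45% on average (under 40% early, over 60% late), the transition state is central; the per cent of the stretch says where it lies on the way, which is another measure.

The two bonds to keep an eye on are N4-C1 and O8-C5. In the calculation, at 42% of the stretch of the path in which the bonds change, the electronic energy at B3LYP-D3(BJ)/def2-SVP in the gas phase is 28.3 kcal/mol above the minimum at the reactant end of the path, with N4-C1 at 2.26 Å (bond order 0.27), O8-C5 at 2.03 Å (0.33).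

How high is the barrier? The calculation gives a barrier of 28.3 kcal/mol at B3LYP-D3(BJ)/def2-SVP in the gas phase, in electronic energy, above the minimum at the reactant end of the path. Right beside it stands a barrier of 33.5 kcal/mol at ωB97M-V/def2-TZVP//B3LYP-D3(BJ)/def2-SVP in the gas phase, in electronic energy, above the minimum at the reactant end of the path.

Do N4-C1 and O8-C5 change together or one after the other? Along the path O8-C5 changes before N4-C1. Bond by bond, O8-C5 reaches half of its change at 34% of the stretch of the path in which the bonds change, and N4-C1 reaches half of its change at 60% of that stretch. Along the path the bonds change in one stage.

Then N4-C1 and O8-C5 once more. On the computed path, at 74% of the stretch of the path in which the bonds change, the electronic energy at B3LYP-D3(BJ)/def2-SVP in the gas phase is 19.2 kcal/mol above the minimum at the reactant end of the path, with N4-C1 at 1.89 Å (bond order 0.65), O8-C5 at 2.33 Å (0.09).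

The point at 74% of that stretch is not the path's end: its energy stands 35.4 kcal/mol above the minimum at the product end of the path. The step as a whole carries a -16.2 kcal/mol reaction energy at B3LYP-D3(BJ)/def2-SVP in the gas phase, in electronic energy, between the minima at the two ends of the path.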